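Which bonds have to be made and broken in `COc1cccc([C-:8]([CH:1]=[CH2:6])[N+:3](C)=[CH2:5])c1>>COc1cccc([C:8]2=[CH:1][CH2:6][CH2:5][N:3]2C)c1`, and what barrier does this step carry in each of two calculations on one set of geometries? The step drawn here, read from left to right, is a 1,5-electrocyclisation of a C-vinyl azomethine ylide.

The bond to be made is C5-C6, between the two terminal carbons of the reacting chain, and no bond has to be broken outright. Three further bonds change order: N3-C5 drops to a single bond, C1-C6 drops to a single bond, and C8-C1 rises to a double bond. The reactant holds an open chain of five heavy atoms, running C5, N3, C8, C1, C6. C5 is a methylene end, joined by a double bond to N3. N3 carries the formal positive charge and a methyl group, and its remaining bond goes to C8. C8 carries the formal negative charge and bears no hydrogen; besides N3 it is bonded to C1 and to a benzene ring with a methoxy group in the meta position. C1 bears one hydrogen and is joined by a double bond to C6, the second methylene end. The two formal charges stand on neighbouring atoms, N3 and C8, and the reactant as a whole is neutral. The product is a five-membered ring of N3, C8, C1, C6 and C5, without formal charges, and its new carbon-carbon double bond lies between the aryl-bearing C8 and C1. C5 and C6 are now ring methylene groups, joined to each other.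

Electronic energies in the gas phase, barriers from the reactant at its lowest located minimum; both levels on geometries from B3LYP-D3(BJ)/def2-SVP. This step's barrier reads 11.1 kcal/mol at M06-2X/def2-TZVP and 9.1 kcal/mol at ωB97M-V/def2-TZVP, a move by -2.0 kcal/mol. For that change the class's median is -1.7 kcal/mol over 49 steps computed alike; eight of ten lie between -2.4 kcal/mol and -1.4 kcal/mol; this step lies inside that span. For a next step of this class computed alike: add the class's median to the barrier at M06-2X/def2-TZVP and allow for 0.7 kcal/mol: in eight of ten or more of these steps the sum lay that near the barrier at ωB97M-V/def2-TZVP. This step's own sum, 9.4 kcal/mol, misses its barrier at ωB97M-V/def2-TZVP by 0.3 kcal/mol: within the allowance; without the median added the miss is 2.0 kcal/mol; this step is one of the 49 steps counted.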